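In `C1CC1/[CH:5]=[CH:7]\[CH2:9][O:1][CH:3]=[CH2:4]>>C1CC1[C@@H:5]([CH2:4][CH:3]=[O:1])[CH:7]=[CH2:9]`, a cyclopropyl group sits on C5, one end of the double bond C7-C5, and a hydrogen completes that carbon. The step drawn here, read from left to right, is a Claisen-type [3,3]-sigmatropic rearrangement of an allyl vinyl or allyl aryl ether, sulfide or amine. The reactant is an ether: O1 links the vinyl unit, C3 and C4, to the allyl unit, C9, C7 and C5. C4 is the unsubstituted methylene end of the vinyl double bond, and C3 carries one hydrogen beside O1. C9 is a methylene carbon between O1 and C7. C7 carries one hydrogen, and as drawn the cyclopropyl group and C9 stand cis across C7-C5. The two atoms that become bonded, C4 and C5, are the outer ends of the chain of six atoms that runs C4, C3, O1, C9, C7, C5. One bond forms and one breaks. C4-C5 forms, joining the vinyl end to the substituted allyl end. O1-C9 breaks, which detaches the allyl methylene from the oxygen. The remaining four bonds of the chain change order. C3-O1 rises to a double bond and C4-C3 drops to a single bond, while C9-C7 rises to a double bond and C7-C5 drops to a single bond. At the saddle point the reacting atoms form a ring of six atoms, with the shape of a boat. The product carries an aldehyde group, C3 with O1, on the methylene carbon C4. C5 is now a stereocentre, drawn with one configuration, and bears hydrogen, the cyclopropyl group, C4 and a new terminal vinyl group, C7 and C9. The three-membered ring is drawn intact on both sides. Electronic energies in the gas phase, barriers from the reactant at its lowest located minimum; both levels on geometries from B3LYP-D3(BJ)/def2-SVP. This step's barrier is 32.4 kcal/mol at B3LYP-D3(BJ)/def2-SVP and 30.5 kcal/mol at B3LYP-D3(BJ)/def2-TZVP: it moves by -1.9 kcal/mol. That move has a median of -1.3 kcal/mol in its class (2,091 steps computed alike) and runs from -2.2 kcal/mol to -0.1 kcal/mol in eight of ten: this step lies inside that span. The barrier at B3LYP-D3(BJ)/def2-SVP with the class's median added came within 1.2 kcal/mol of the barrier at B3LYP-D3(BJ)/def2-TZVP in eight of ten or more of these steps: allow for as much on a next step of the class. For this step too the sum came within the allowance: 31.1 kcal/mol, 0.6 kcal/mol from its barrier at B3LYP-D3(BJ)/def2-TZVP.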